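`CC[C:6]1=[CH:7][C@@H:4](C)[C:9](=[O:1])[CH2:2]1`

C4-C9 and C2-C9 are the bonds we start from on our board: `CC[C:6]1=[CH:7][C@@H:4](C)[C:9](=[O:1])[CH2:2]1>>CC[C:6](/[CH:7]=[CH:4]\C)=[CH2:2].[C-:9]#[O+:1]`. Two bonds break here, and every other change is a change of bond order. The reactant is a ketone with a five-membered ring and one ring double bond. C9 is the carbonyl carbon, bonded to C4 and C2 and carrying O1; the methyl group stands on C4 and the ethyl group on C6. C9 leaves with O1, and C9-O1 rises to a triple bond. In the chain left behind, C4-C7 rises to a double bond, C6-C2 rises to a double bond, and C7-C6 drops to a single bond. As drawn, from left to right, this step is a cheletropic loss of carbon monoxide from a cyclic ketone to a diene.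

How high is the saddle point on the way there? And which of the numbers that can be quoted for one saddle point do we write on the board? We need a convention for that. Energies are given in electronic energy at ωB97M-V/def2-TZVP//B3LYP-D3(BJ)/def2-SVP in the gas phase, unless something else is named, and a barrier is counted from the reactant at its lowest located minimum. The calculation finds a 60.6 kcal/mol barrier in electronic energy above the reactant at its lowest located minimum at ωB97M-V/def2-TZVP//B3LYP-D3(BJ)/def2-SVP in the gas phase for this step.

That is the bare number, and we now go from one kind of energy to the next. Zero-point energy comes in here. With it we write a 58.0 kcal/mol barrier in electronic energy with zero-point energy above the reactant at its lowest located minimum at ωB97M-V/def2-TZVP//B3LYP-D3(BJ)/def2-SVP in the gas phase. Looked at as a shift, going from electronic energy to electronic energy with zero-point energy at B3LYP-D3(BJ)/def2-SVP in the gas phase lowers the barrier, counted from the reactant at its lowest located minimum, by 2.6 kcal/mol.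

Now the enthalpy of activation, which is the enthalpy of the saddle point minus the enthalpy of the reactant at the chosen temperature and pressure. Our board now carries a 58.4 kcal/mol barrier in enthalpy above the reactant at its lowest located minimum at ωB97M-V/def2-TZVP//B3LYP-D3(BJ)/def2-SVP in the gas phase. As a shift, going from electronic energy to enthalpy at B3LYP-D3(BJ)/def2-SVP in the gas phase lowers the barrier, counted from the reactant at its lowest located minimum, by 2.1 kcal/mol.

What do we write for free energy? The harmonic treatment brings a 57.2 kcal/mol barrier in free energy (harmonic, 1 atm) above the reactant at its lowest located minimum at ωB97M-V/def2-TZVP//B3LYP-D3(BJ)/def2-SVP in the gas phase. As a shift, going from electronic energy to free energy (harmonic, 1 atm) at B3LYP-D3(BJ)/def2-SVP in the gas phase lowers the barrier, counted from the reactant at its lowest located minimum, by 3.4 kcal/mol. The low modes get their own treatment next, and we write a 57.4 kcal/mol barrier in free energy (low modes after Grimme, 1 atm) above the reactant at its lowest located minimum at ωB97M-V/def2-TZVP//B3LYP-D3(BJ)/def2-SVP in the gas phase. Then we change the standard state. The harmonic treatment now brings a 57.2 kcal/mol barrier in free energy (harmonic, 1 M) above the reactant at its lowest located minimum at ωB97M-V/def2-TZVP//B3LYP-D3(BJ)/def2-SVP in the gas phase. With the low modes treated as before, we have a 57.4 kcal/mol barrier in free energy (low modes after Grimme, 1 M) above the reactant at its lowest located minimum at ωB97M-V/def2-TZVP//B3LYP-D3(BJ)/def2-SVP in the gas phase.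

Next we leave the structures alone and change only the method that prices them. With the saddle point and the minima on both sides kept as optimised at B3LYP-D3(BJ)/def2-SVP, the barrier in electronic energy above the reactant at its lowest located minimum in the gas phase comes to 57.4 kcal/mol at B3LYP-D3(BJ)/def2-SVP, 58.3 kcal/mol at M06-2X/def2-TZVP, 66.6 kcal/mol at ωB97X-D/def2-SVP and 60.6 kcal/mol at ωB97M-V/def2-TZVP. Each of the other methods can be set against the one that made the geometries. In electronic energy in the gas phase, the change from B3LYP-D3(BJ)/def2-SVP to M06-2X/def2-TZVP//B3LYP-D3(BJ)/def2-SVP moves the barrier, counted from the reactant at its lowest located minimum, by 1.0 kcal/mol, which counts as about the same. In electronic energy in the gas phase, the change from B3LYP-D3(BJ)/def2-SVP to ωB97X-D/def2-SVP//B3LYP-D3(BJ)/def2-SVP raises the barrier, counted from the reactant at its lowest located minimum, by 9.2 kcal/mol.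

Where does the step lead? The calculation puts its end at a reaction energy of 28.9 kcal/mol in electronic energy between the minima at the two ends of the path at B3LYP-D3(BJ)/def2-SVP in the gas phase. Beside that we write a reaction energy of 25.0 kcal/mol in electronic energy between the minima at the two ends of the path at ωB97M-V/def2-TZVP//B3LYP-D3(BJ)/def2-SVP in the gas phase.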